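`Cc1nc(S(C)(=O)=O)ccc1Oc1ncnc([O:5][CH:7]2[CH2:2][CH2:1][N:3]([C:9](OC3(C)CC3)=[S:6])[CH2:8][CH2:4]2)c1F`

A thiocarbamate group sits on N3, its carbon C9 bearing sulfur S6 and an oxygen that leads to a methylcyclopropyl ring. On the far side of the ring, the ether oxygen O5 on C7 leads to a fluoropyrimidine, which carries a methylsulfonyl methylpyridine through another oxygen.

`Cc1nc(S(C)(=O)=O)ccc1Oc1ncnc([O:5][CH:7]2[CH2:2][CH2:1][N:3]([C:9](OC3(C)CC3)=[S:6])[CH2:8][CH2:4]2)c1F`

The moving part is the ring C2-C1-N3-C8-C4-C7, with N3 and C7 at opposite ends. No bond forms or breaks: this is a piperidine ring passing out of its chair. The chair is the one in which O5 on C7 is axial. Whether this chair is the lower of the two was not computed. From the chair the ring passes to a twist-boat. Both geometries and energies were computed with a neural network potential named OrbMol v2.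

The forecaster began at N3, judging that its electrons were shared with the bond between carbon and sulfur at C9, which left that nitrogen almost planar and the ring flattened at that end. The partial double bond between N3 and C9 was expected to survive the motion, and with no substituent on C1 or C8 the group was treated as a spectator. The ring was pictured passing through a half-chair-like geometry with eclipsing along C7-C2 and C7-C4, far from N3. The flattened nitrogen already supplied part of that distortion, so the climb was thought to cost somewhat less than the cyclohexane flip. O5 was seen pointing over the ring with its large heteroaryl ether, a start judged only mildly destabilised, since attractive contacts partly offset the repulsion. In the twist-boat O5 was expected to take a pseudo-equatorial place and recover a little of that strain, and together with the planar nitrogen this placed the end point below the usual gap between chair and twist-boat.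

The potential was fitted to ωB97M-V with def2-TZVPD. The calculation followed the ring from the chair across the saddle point and into the twist-boat. The scale is gas-phase electronic energy, from the starting form. The motion begins with a climb of 7.1 kcal/mol to the saddle point. The path began from a single starting conformer. The guess of 9.5 kcal/mol for the barrier ended up 2.4 kcal/mol too high. At the top the angle sum at N3 comes to 360°; it is about 355° in the chair and about 360° in the twist-boat. The tilt about N3-C9, counted from flat, measures about 0° at the top. The second minimum sits 3.3 kcal/mol above the first. 3.8 kcal/mol for the reverse step completes the energy profile. For end minus start the forecast came to 4.0 kcal/mol, 0.7 kcal/mol too high. This is the first leg of a ring inversion; the way on to the other chair was not computed.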